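`N#Cc1cccc([N:7]=[N+:1]=[N-:6])c1.C[C:4]([N+](=O)[O-])=[CH2:9]`

Let us start with the ring on the board: five atoms, N7, N1 and N6 from the azide, C4 and C9 from the alkene. At the transition state these reacting atoms form that ring of five, and every bond that changes lies inside it.

Take the two partners in turn. In `N#Cc1cccc([N:7]=[N+:1]=[N-:6])c1` the azide is the chain N7, N1, N6. N7 carries the aromatic ring, and the cyano group stands meta to it on that ring. N1 carries the formal plus charge, and N6, at the open end of the chain, carries the formal minus charge. In `[CH2:9]=[C:4](C)[N+](=O)[O-]` the double bond runs between C4 and C9. C4 carries the methyl group and the nitro group, and C9 is a methylene end.

As drawn, from left to right, this step is a 1,3-dipolar cycloaddition of an azide to an alkene.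

Now we draw the connections. Two bonds form: N7-C4 joins the nitrogen bearing the aromatic ring to the carbon bearing the nitro group, and N6-C9 joins the open end of the azide to the methylene end. N1 gains no new partner and stays between N7 and N6. C4-C9 drops to a single bond, and N7-N1 drops to a single bond. The ring in the drawn product has five members. In `C[C@@:4]1([N+](=O)[O-])[CH2:9][N:6]=[N:1][N:7]1c1cccc(C#N)c1` the ring carbon C4 holds four different groups: methyl, nitro, N7 and C9.

That leaves two questions on the board. Where along the path does the transition state lie? And do the two new bonds change together or one after the other? To follow them we need a measure for the bonds and a measure for the energy. The charges are IAO charges and the bond orders are of Wiberg's kind, in the IAO basis. Barriers are counted from the complex of the two partners; unless something else is named they are given in electronic energy, in the gas phase, at B3LYP-D3(BJ)/def2-SVP.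

We now walk the path from the reactant end, keeping to the stretch in which the bonds change. The transition state comes at 44% of the stretch of the path in which the bonds change. Judged by how far the bond changes have come, the transition state is early.

How high is that saddle point, and what do the two open sides of the ring, N7-C4 and N6-C9, look like there? At 44% of the stretch of the path in which the bonds change the electronic energy at B3LYP-D3(BJ)/def2-SVP in the gas phase is 19.1 kcal/mol above the complex of the two partners, with N7-C4 at 2.19 Å (bond order 0.29), N6-C9 at 1.99 Å (0.45). For the climb we write a 19.1 kcal/mol barrier in electronic energy above the complex of the two partners at B3LYP-D3(BJ)/def2-SVP in the gas phase on the board. Right beside it we write a 24.3 kcal/mol barrier in electronic energy above the complex of the two partners at ωB97M-V/def2-TZVP//B3LYP-D3(BJ)/def2-SVP in the gas phase.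

Now the second question, the one about the two new bonds. How many stages does the path hold, and where does each new bond reach the middle of its change? Along the path the bonds change in one stage. N6-C9 reaches half of its change at 47% of the stretch of the path in which the bonds change, and N7-C4 reaches half of its change at 63% of that stretch.

Next we move our eye to the other side of the saddle point, towards the close of the stretch. The same two sides of the ring are the ones to watch. At 97% of the stretch of the path in which the bonds change the electronic energy at B3LYP-D3(BJ)/def2-SVP in the gas phase is 9.8 kcal/mol below the complex of the two partners, with N7-C4 at 1.60 Å (bond order 0.88), N6-C9 at 1.49 Å (0.98). At 97% of that stretch the path is not yet at its end: the energy there lies 8.7 kcal/mol above the minimum at the product end of the path. The calculation gives a -18.5 kcal/mol reaction energy in electronic energy between the minima at the two ends of the path at B3LYP-D3(BJ)/def2-SVP in the gas phase.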